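In `CCC[C:3]#[N+:2][S-:4].[CH2:5]=[CH2:7]>>CCC[C:3]1=[N:2][S:4][CH2:7][CH2:5]1`, which bonds have to be made and broken, and what barrier does the step have?

The step drawn here, read from left to right, is a 1,3-dipolar cycloaddition of a nitrile sulfide to an alkene.

Two bonds have to be made: C3-C5 and S4-C7. No bond has to be broken outright. C3-N2 drops to a double bond, and C5-C7 drops to a single bond.

Let us read each molecule to see where these changes take place. The nitrile sulfide `CCC[C:3]#[N+:2][S-:4]` holds a chain of three heavy atoms that react: C3, N2 and S4, in that sequence. C3 is tied to N2 by a triple bond, and N2 is tied to S4 by a single bond. As drawn, N2 carries a formal positive charge and S4 a formal negative charge. C3 has one other neighbour, a straight propyl group, and bears no hydrogen. S4 has no neighbour beyond N2. The two new bonds start from the ends of this chain, C3 and S4, with N2 between them.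

The alkene `[CH2:5]=[CH2:7]` is ethene: C5 and C7 joined by a double bond, each a methylene end carrying two hydrogens. Neither carbon bears a substituent. C5 is the carbon that takes C3 as a new neighbour, and C7 is the one that takes S4.

The product `CCC[C:3]1=[N:2][S:4][CH2:7][CH2:5]1` holds a new ring of five atoms: C3, N2, S4, C7 and C5. In it, C3 bears the propyl group and a double bond to N2, S4 is now bonded to N2 and C7, and the formal charges are gone.

Geometries from B3LYP-D3(BJ)/def2-SVP; on them electronic energies in the gas phase, barriers from the separated molecules.

4.1 kcal/mol at B3LYP-D3(BJ)/def2-SVP, 6.1 kcal/mol at B3LYP-D3(BJ)/def2-TZVP: this step's barrier moves by +2.0 kcal/mol between the two.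

In its class, 453 steps computed alike, the same change comes to +3.0 kcal/mol in the median and to between +2.2 kcal/mol and +4.1 kcal/mol in eight of ten: this step lies under the lower end of that span.

For a next step of this class computed alike: add the class's median to the barrier at B3LYP-D3(BJ)/def2-SVP and allow for 1.1 kcal/mol: so near the sum came to the barrier at B3LYP-D3(BJ)/def2-TZVP in eight of ten or more of these steps.

For this step too the sum came within the allowance: 7.1 kcal/mol, 1.0 kcal/mol from its barrier at B3LYP-D3(BJ)/def2-TZVP.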